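`C1CC1[N+:4](=[CH2:2])[O-:8].COC(=O)C[C:1]#[C:5]C`

What does swapping the (methoxycarbonyl)methyl group on C1 of the alkyne for a 3,5-difluorophenyl group do to the barrier of this cycloaddition?

Let us begin with the drawing, `C1CC1[N+:4](=[CH2:2])[O-:8].COC(=O)C[C:1]#[C:5]C>>COC(=O)C[C:1]1=[C:5](C)[CH2:2][N:4](C2CC2)[O:8]1`. The nitrone `[CH2:2]=[N+:4]([O-:8])C1CC1` carries a cyclopropyl group on N4, its methylene end is C2, and its oxygen is O8. The alkyne `C[C:5]#[C:1]CC(=O)OC` has a methyl group on C5 and, on C1, a methylene bearing the ester group. The other alkyne, `C[C:5]#[C:1]c1cc(F)cc(F)c1`, keeps the methyl group on C5 and has the 3,5-difluorophenyl ring on C1. The change therefore sits directly on a reacting atom. Two bonds form, C2-C5 and O8-C1, and the product `COC(=O)CC1=C(C)CN(C2CC2)O1` is a ring of five atoms.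

The forecaster reasoned that a saturated carbon would insulate the ester group from the triple bond. It thought that the ester-bearing member would act as an unactivated dialkyl alkyne. The forecaster expected the nitrone to find little to engage there. The forecaster argued that the ring on C1 of the other member would conjugate with the triple bond and would lower the alkyne's empty orbital. It reasoned that the two fluorine atoms would pull electron density out of the ring and would sharpen the match with the nitrone's filled orbital. The forecaster concluded that the 3,5-difluorophenyl member would have the lower barrier and that the gap would be clear.

Throughout, the level is ωB97M-V/def2-TZVP//B3LYP-D3(BJ)/def2-SVP in the gas phase, the energies are given in electronic energy and a barrier is counted from the complex of the two partners, unless something else is named. The blind forecast that the 3,5-difluorophenyl member would have the lower barrier holds: the barrier in electronic energy above the complex of the two partners at ωB97M-V/def2-TZVP//B3LYP-D3(BJ)/def2-SVP in the gas phase for the (methoxycarbonyl)methyl member, 21.8 kcal/mol, is higher than that for the 3,5-difluorophenyl member, 20.1 kcal/mol. Now the size of the gap. The blind forecast of 4.0 kcal/mol for the gap by which the 3,5-difluorophenyl member would lie below the other, both barriers taken in electronic energy above the complex of the two partners at ωB97M-V/def2-TZVP//B3LYP-D3(BJ)/def2-SVP in the gas phase, came out 2.3 kcal/mol too large. From one member to the other, the barrier in electronic energy above the complex of the two partners at ωB97M-V/def2-TZVP//B3LYP-D3(BJ)/def2-SVP in the gas phase of the 3,5-difluorophenyl member lies 1.7 kcal/mol below that of the (methoxycarbonyl)methyl member.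

Now look at the two transition states, one bond at a time. By bond order is meant the Wiberg bond order in the IAO basis, at B3LYP-D3(BJ)/def2-SVP. The group was changed on C1, and the bond that closes on C1 is O8-C1. How long is it in each member? O8-C1 at the transition state of the (methoxycarbonyl)methyl member, 2.14 Å, is shorter than that bond at the transition state of the 3,5-difluorophenyl member, 2.29 Å. How far has it come? The share of its change in bond order that O8-C1 has made at the transition state of the 3,5-difluorophenyl member, 23%, is smaller than that at the transition state of the (methoxycarbonyl)methyl member, 29%.

The other new bond is C2-C5, at the end of the alkyne where both members carry the methyl group. For this bond, the share of its change in bond order that C2-C5 has made at the transition state of the (methoxycarbonyl)methyl member, 37%, and that at the transition state of the 3,5-difluorophenyl member, 41%, are about the same. Taking the two new bonds of one transition state, at the transition state of the 3,5-difluorophenyl member, O8-C1 is less advanced than C2-C5. As for the place of these structures along the path, the transition state is early in both members. Where does the step end? The reaction energy in electronic energy between the minima at the two ends of the path at ωB97M-V/def2-TZVP//B3LYP-D3(BJ)/def2-SVP in the gas phase for the (methoxycarbonyl)methyl member, -41.1 kcal/mol, and that for the 3,5-difluorophenyl member, -40.6 kcal/mol, are about the same.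

Back at the transition state, the length of C2-C5 is still open. C2-C5 at the transition state of the 3,5-difluorophenyl member, 2.07 Å, is shorter than that bond at the transition state of the (methoxycarbonyl)methyl member, 2.13 Å. Does the barrier go along with the C2-C5 distance at the transition state in this pair?

In this pair the lower barrier in electronic energy above the complex of the two partners at ωB97M-V/def2-TZVP//B3LYP-D3(BJ)/def2-SVP in the gas phase goes with the shorter C2-C5 distance at the transition state.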